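The reaction as drawn shows which groups sit on or next to the reacting atoms: `C[N-:2][N+:8]#[C:6]C(F)(F)F.CNC(=O)[CH:7]=[CH2:4]>>CNC(=O)[C@@H:7]1[C:6](C(F)(F)F)=[N:8][N:2](C)[CH2:4]1`. As drawn, from left to right, this step is a 1,3-dipolar cycloaddition of a nitrile imine to an alkene.

The nitrile imine is `C[N-:2][N+:8]#[C:6]C(F)(F)F`. A methyl group sits on N2, which carries the formal negative charge, and a trifluoromethyl group sits on C6. Between them stands N8, which carries the formal positive charge and has two neighbours, N2 and C6. A single bond joins N2 to N8 as drawn, and a triple bond joins N8 to C6. The alkene is the acrylamide `CNC(=O)[CH:7]=[CH2:4]`, in which C7 and C4 share a double bond. C7 bears one hydrogen and the carbonyl carbon of an amide group, whose nitrogen carries a methyl group and one hydrogen. C4 is the methylene end, with two hydrogens.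

The two ends of the nitrile imine's chain meet the two ends of the alkene: C6 pairs with C7, and N2 pairs with C4. C6-C7 is a new bond, and N2-C4 is a new bond; these are the two bonds that form. C7-C4 drops to a single bond. C6-N8, triple as drawn in the reactant, is a double bond as drawn in the product. The product, `CNC(=O)[C@H:7]1[CH2:4][N:2](C)[N:8]=[C:6]1C(F)(F)F`, has a new ring of five atoms. In it C6 bears the trifluoromethyl group, N2 its methyl group, and C7 the amide group and one hydrogen, and C7 is drawn as a stereocentre.

Both barriers are electronic energies in the gas phase, counted from the complex of the two partners, on geometries from B3LYP-D3(BJ)/def2-SVP. From the separated molecules this step's barrier at M06-2X/def2-TZVP reads 5.5 kcal/mol; they first bind to a complex 4.8 kcal/mol below them, and from that complex the barriers here are counted. Between M06-2X/def2-TZVP and ωB97M-V/def2-TZVP this step's barrier moves by -1.5 kcal/mol: from 10.3 kcal/mol to 8.8 kcal/mol. The 285 steps of its class computed alike show -1.0 kcal/mol in the median for that change, eight of ten between -1.4 kcal/mol and -0.5 kcal/mol: this step lies under the lower end of that span. A next step of this class computed alike: its barrier at M06-2X/def2-TZVP plus the class's median, give or take 0.5 kcal/mol, is what to expect at ωB97M-V/def2-TZVP: it held in eight of ten or more of these steps. On this step itself 10.3 kcal/mol with the median added gives 9.3 kcal/mol, 0.5 kcal/mol from the 8.8 kcal/mol at ωB97M-V/def2-TZVP: within that allowance; that allowance is the span's longer side: a step can lie beyond the nearer end of the span and within the allowance; taken as it is, the barrier at M06-2X/def2-TZVP misses that at ωB97M-V/def2-TZVP by 1.5 kcal/mol; this step is one of the 285 steps counted.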